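I start with the drawing of the 2-pyridyl member: `CC[N:1]=[N+:7]=[N-:4].C[C:8]#[C:3]c1ccccn1>>CC[n:1]1[n:7][n:4][c:8](C)[c:3]1-c1ccccn1`. The azide `CC[N:1]=[N+:7]=[N-:4]` carries an ethyl group on N1. N7 is the middle nitrogen. N4 is the terminal nitrogen and bears no group. As drawn, N7 has the plus charge and N4 the minus charge. The alkyne `C[C:8]#[C:3]c1ccccn1` has a methyl group on C8 and the 2-pyridyl group on C3. Those are the groups on the reacting atoms.

Now I fix what all four members share. The azide is the same in each. The methyl group on C8 is the same in each. The group on C3 is the one position that varies.

Next, what has to happen. Two bonds form, N1-C3 and N4-C8. The drawing marks none that break. The product `CC[n:1]1[n:7][n:4][c:8](C)[c:3]1-c1ccccn1` has a ring of five atoms: N1, N7, N4, C8 and C3. Every member closes this same ring, and the varied group stays on C3 in each product.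

I turn to the other three alkynes. In `C[C:8]#[C:3]CC(=O)OC`, the (methoxycarbonyl)methyl member, C3 carries a methylene carbon. The ester group sits on that methylene. The carbonyl carbon lies two bonds from C3. In `C[C:8]#[C:3]c1cccnc1`, the 3-pyridyl member, C3 is bonded directly to a ring carbon. In the 2-pyridyl group the ring nitrogen is bonded to the carbon that carries C3. In the 3-pyridyl group one ring carbon stands between them. In `C[C:8]#[C:3]c1ncco1`, the oxazol-2-yl member, the carbon that carries C3 has a ring nitrogen on one side and a ring oxygen on the other.

I sort them now. Three members put a ring carbon directly on C3: the 2-pyridyl, 3-pyridyl and oxazol-2-yl members. One member, the (methoxycarbonyl)methyl member, puts a methylene carbon there. Within the ring group, the 2-pyridyl and oxazol-2-yl members have a ring nitrogen right beside the carbon attached to C3. The 3-pyridyl member has ring carbons on both sides of that carbon. The two pyridyl rings have six atoms each, and the oxazol-2-yl ring has five.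

That is all the drawing gives me. How high does each barrier stand? Which other quantity changes along with it?

I settle the convention before any energy: read every energy as electronic energy at ωB97M-V/def2-TZVP on geometries from B3LYP-D3(BJ)/def2-SVP in the gas phase unless the sentence names something else, and every barrier as measured from the complex of the two partners.

I begin with two members from different groups. In the calculation, the barrier in electronic energy above the complex of the two partners at ωB97M-V/def2-TZVP//B3LYP-D3(BJ)/def2-SVP in the gas phase for the (methoxycarbonyl)methyl member, 25.5 kcal/mol, is higher than that for the 2-pyridyl member, 24.1 kcal/mol. I set the other two side by side, and the computed result is that the barrier in electronic energy above the complex of the two partners at ωB97M-V/def2-TZVP//B3LYP-D3(BJ)/def2-SVP in the gas phase for the 3-pyridyl member, 25.0 kcal/mol, is higher than that for the oxazol-2-yl member, 23.2 kcal/mol. The series as a whole spans a range of 2.3 kcal/mol between the lowest and the highest value of the barrier in electronic energy above the complex of the two partners at ωB97M-V/def2-TZVP//B3LYP-D3(BJ)/def2-SVP in the gas phase in the series.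

I take one other quantity at a time, and the reaction energy comes next. As computed, in rising order of the reaction energy in electronic energy between the minima at the two ends of the path at ωB97M-V/def2-TZVP//B3LYP-D3(BJ)/def2-SVP in the gas phase: the oxazol-2-yl member, -72.3 kcal/mol; the 2-pyridyl member, -71.0 kcal/mol; the (methoxycarbonyl)methyl member, -69.5 kcal/mol; the 3-pyridyl member, -67.8 kcal/mol.

Does the reaction energy go along with the barrier here?

Among the four members, in every pair except that of the 3-pyridyl and (methoxycarbonyl)methyl members, the lower barrier in electronic energy above the complex of the two partners at ωB97M-V/def2-TZVP//B3LYP-D3(BJ)/def2-SVP in the gas phase goes with the lower reaction energy between the minima at the two ends of the path.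

Next, the two new bonds. I need the terms for them: by bond order is meant the Wiberg bond order in the IAO basis, by charge the IAO charge, at B3LYP-D3(BJ)/def2-SVP.

Where on the path does the saddle point lie? The transition state is early in all four members.

How far have N1-C3 and N4-C8 come? On average the two forming bonds stand at 21% of their change in bond order at the transition state of the 2-pyridyl member, and on average the two forming bonds stand at 22% of their change in bond order at the transition state of the (methoxycarbonyl)methyl member. I take the remaining two in the same way. On average the two forming bonds stand at 22% of their change in bond order at the transition state of the 3-pyridyl member, and on average the two forming bonds stand at 21% of their change in bond order at the transition state of the oxazol-2-yl member.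

Does one of the two bonds run ahead of the other? I check the two members with a ring nitrogen beside the carbon attached to C3. At the transition state of the 2-pyridyl member, N4-C8 and N1-C3 are about equally far along. The same question goes to the other member of that pair, and N1-C3 and N4-C8 are about equally far along at the transition state of the oxazol-2-yl member.

How evenly do the two bonds change in each member? The calculation assigns a synchronicity of 0.98 at the transition state of the 2-pyridyl member, and then a synchronicity of 0.96 at the transition state of the (methoxycarbonyl)methyl member. For the remaining pair I note a synchronicity of 0.95 at the transition state of the 3-pyridyl member, and then a synchronicity of 0.98 at the transition state of the oxazol-2-yl member.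

Then the charges on the two alkyne carbons. C3 carries the group that varies. C8 carries the methyl group in every member. What do these two atoms hold in each case? I read C3 with a charge of -0.06 e at the transition state of the 2-pyridyl member beside C8 with a charge of -0.02 e. The calculation then places C3 with a charge of -0.04 e at the transition state of the (methoxycarbonyl)methyl member beside C8 with a charge of -0.04 e. I note C3 with a charge of -0.06 e at the transition state of the 3-pyridyl member and C8 with a charge of -0.03 e. The set closes with C3 with a charge of -0.08 e at the transition state of the oxazol-2-yl member and C8 with a charge of 0.00 e.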